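Two molecules stand on the left of `c1ccc(-[c:9]2[cH:8][cH:5]o[cH:4]2)cc1.c1coc([CH:2]=[O:6])n1>>c1ccc([C:9]2=[CH:8][C@@H:5]3O[C@H:4]2[O:6][C@@H:2]3c2ncco2)cc1`. In the furan, C4 and C5 are the ring carbons on either side of the ring oxygen, and C9, bonded to C4, carries the phenyl group. In the aldehyde, O6 is the oxygen on C2, and the oxazole ring is bonded to C2. Two bonds form, C5-C2 and C4-O6, and C2-O6 drops to a single bond.

As drawn, from left to right, this step is a hetero-Diels-Alder reaction of a diene with a heterodienophile.

What should such a step cost? The forecaster reasoned that the furan ring would have to give up a delocalization that an open-chain diene would not have to pay for. The forecaster thought the carbon-oxygen double bond would be reluctant to add with no strong activator present. It judged that the oxazole ring would help the carbonyl only a little. The forecaster expected a barrier typical of a furan meeting a poor partner uncatalyzed. The forecaster argued that the step would trade a carbon-oxygen pi bond and the ring's delocalization for two sigma bonds. It expected that exchange to release energy.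

How high is the saddle point? Unless something else is named, an energy here is an electronic energy at ωB97M-V/def2-TZVP on geometries from B3LYP-D3(BJ)/def2-SVP in the gas phase and a barrier is counted from the separated molecules. The calculation finds a 19.7 kcal/mol barrier at ωB97M-V/def2-TZVP//B3LYP-D3(BJ)/def2-SVP in the gas phase, in electronic energy, above the separated molecules. The blind forecast of 32.0 kcal/mol for the barrier in electronic energy above the separated molecules at ωB97M-V/def2-TZVP//B3LYP-D3(BJ)/def2-SVP in the gas phase lies 12.3 kcal/mol over the calculated value.

What happens to that number as the kind of energy changes? The next entry is a 21.0 kcal/mol barrier at ωB97M-V/def2-TZVP//B3LYP-D3(BJ)/def2-SVP in the gas phase, in electronic energy with zero-point energy, above the separated molecules. Then comes a 20.4 kcal/mol barrier at ωB97M-V/def2-TZVP//B3LYP-D3(BJ)/def2-SVP in the gas phase, in enthalpy, above the separated molecules.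

The free energy of activation is the difference in Gibbs free energy between the saddle point and the starting state, and it is the quantity that enters a rate. Here the step has a 34.0 kcal/mol barrier at ωB97M-V/def2-TZVP//B3LYP-D3(BJ)/def2-SVP in the gas phase, in free energy (harmonic, 1 atm), above the separated molecules. The treatment of the low modes brings a 35.2 kcal/mol barrier at ωB97M-V/def2-TZVP//B3LYP-D3(BJ)/def2-SVP in the gas phase, in free energy (low modes after Grimme, 1 atm), above the separated molecules. The standard state then enters with a 32.1 kcal/mol barrier at ωB97M-V/def2-TZVP//B3LYP-D3(BJ)/def2-SVP in the gas phase, in free energy (harmonic, 1 M), above the separated molecules and a 33.3 kcal/mol barrier at ωB97M-V/def2-TZVP//B3LYP-D3(BJ)/def2-SVP in the gas phase, in free energy (low modes after Grimme, 1 M), above the separated molecules.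

From where else can the count begin? The two partners also form a complex, the minimum at the reactant end of the path. From that minimum the calculation has a 26.8 kcal/mol barrier at ωB97M-V/def2-TZVP//B3LYP-D3(BJ)/def2-SVP in the gas phase, in electronic energy, above the complex of the two partners. The same start yields a 29.3 kcal/mol barrier at ωB97M-V/def2-TZVP//B3LYP-D3(BJ)/def2-SVP in the gas phase, in free energy (harmonic, 1 atm), above the complex of the two partners.

Where does the step lead?

The path has a 6.0 kcal/mol reaction energy at ωB97M-V/def2-TZVP//B3LYP-D3(BJ)/def2-SVP in the gas phase, in electronic energy, between the minima at the two ends of the path. It also shows a 14.1 kcal/mol reaction energy at B3LYP-D3(BJ)/def2-SVP in the gas phase, in electronic energy, between the minima at the two ends of the path. The step has a -1.1 kcal/mol reaction energy at ωB97M-V/def2-TZVP//B3LYP-D3(BJ)/def2-SVP in the gas phase, in electronic energy, between the separate, relaxed molecules of the two sides. The blind forecast of -6.0 kcal/mol for the reaction energy in electronic energy between the separate, relaxed molecules of the two sides at ωB97M-V/def2-TZVP//B3LYP-D3(BJ)/def2-SVP in the gas phase lies 4.9 kcal/mol under the calculated value.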